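A: The drawing starts from a four-membered ring that holds one carbonyl group and one double bond, and it ends in an open chain: `N#CC[C:7]1=[CH:1][C:5](=O)[CH2:9]1>>N#CC[C:7]([CH:1]=[C:5]=O)=[CH2:9]`. In the ring, C7 carries a methylene group that bears the cyano group. C5 carries the carbonyl oxygen. C1 has one hydrogen and links C7 to C5, and C9 is the ring methylene that closes the ring.

B: Which bonds have to change to get from the left side to the right?

A: C5-C9 breaks. C5-C1 rises to a double bond, and C7-C9 rises to a double bond. C1-C7 drops to a single bond.

The step drawn here, read from left to right, is an electrocyclic ring opening of a cyclobutenone to a vinylketene.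

B: How high is the saddle point, then? Does that number stay put when the kind of energy changes? And from which zero do we count it?

A: We begin with a convention: unless something else is named, barriers are counted from the reactant at its lowest located minimum and given in electronic energy, in the gas phase, at ωB97M-V/def2-TZVP//B3LYP-D3(BJ)/def2-SVP. On that footing the calculation finds a barrier of 27.9 kcal/mol at ωB97M-V/def2-TZVP//B3LYP-D3(BJ)/def2-SVP in the gas phase, in electronic energy, above the reactant at its lowest located minimum.

B: Now take zero-point energy into the count.

A: That version of the count comes to a barrier of 26.1 kcal/mol at ωB97M-V/def2-TZVP//B3LYP-D3(BJ)/def2-SVP in the gas phase, in electronic energy with zero-point energy, above the reactant at its lowest located minimum.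

B: And enthalpy?

A: Enthalpy brings a barrier of 26.2 kcal/mol at ωB97M-V/def2-TZVP//B3LYP-D3(BJ)/def2-SVP in the gas phase, in enthalpy, above the reactant at its lowest located minimum.

B: Then free energy.

A: Here we have a barrier of 25.7 kcal/mol at ωB97M-V/def2-TZVP//B3LYP-D3(BJ)/def2-SVP in the gas phase, in free energy (harmonic, 1 atm), above the reactant at its lowest located minimum. As a shift, at B3LYP-D3(BJ)/def2-SVP in the gas phase, free energy (harmonic, 1 atm) in place of electronic energy lowers the barrier, counted from the reactant at its lowest located minimum, by 2.2 kcal/mol.

B: What does the treatment of low modes after Grimme do to a vibration?

A: It gives each vibration an entropy between that of a harmonic oscillator and that of a free rotor, closer to the rotor the softer the vibration, and it leaves zero-point energy and enthalpy harmonic. With that treatment the saddle point stands behind a barrier of 25.9 kcal/mol at ωB97M-V/def2-TZVP//B3LYP-D3(BJ)/def2-SVP in the gas phase, in free energy (low modes after Grimme, 1 atm), above the reactant at its lowest located minimum.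

B: What happens when the standard state is changed?

A: The harmonic count gives a barrier of 25.7 kcal/mol at ωB97M-V/def2-TZVP//B3LYP-D3(BJ)/def2-SVP in the gas phase, in free energy (harmonic, 1 M), above the reactant at its lowest located minimum. The Grimme count gives a barrier of 25.9 kcal/mol at ωB97M-V/def2-TZVP//B3LYP-D3(BJ)/def2-SVP in the gas phase, in free energy (low modes after Grimme, 1 M), above the reactant at its lowest located minimum.

B: Every count so far starts from one zero. The path has a minimum at its reactant end as well. Which number belongs to that starting point?

A: From there the calculation has a barrier of 27.9 kcal/mol at ωB97M-V/def2-TZVP//B3LYP-D3(BJ)/def2-SVP in the gas phase, in electronic energy, above the minimum at the reactant end of the path.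

B: And where does the step lead?

A: The step has a reaction energy of -3.5 kcal/mol at B3LYP-D3(BJ)/def2-SVP in the gas phase, in electronic energy, between the minima at the two ends of the path. The same step has a reaction energy of -1.7 kcal/mol at ωB97M-V/def2-TZVP//B3LYP-D3(BJ)/def2-SVP in the gas phase, in electronic energy, between the minima at the two ends of the path.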